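Across the reaction `C[Se@:5](=[O:7])[C@:6](C)(c1ccc([N+](=O)[O-])cc1)[CH3:3]>>C[Se:5][OH:7].C[C:6](c1ccc([N+](=O)[O-])cc1)=[CH2:3]`, the bond H3-O7 has to be made, and the bonds H3-C3 and C6-Se5 have to be broken. The step drawn here, read from left to right, is a selenoxide syn elimination. The left side is a single molecule, a selenoxide. Its selenium atom, Se5, has three partners as drawn: a methyl group, the oxygen O7 through a double bond, and the carbon C6. C6 has four partners: Se5, the methyl carbon C3, a second methyl group and a para-nitrophenyl ring. The two methyl groups on C6 are alike as drawn, and the labels single out one of them as the carbon that gives up its hydrogen. C3 carries three hydrogens, and H3 is one of them. O7 and C3 are not bonded to each other in the reactant; the chain that links them runs through Se5 and C6. The right side is two separate molecules. One is a small selenium compound in which Se5 bears a methyl group and a hydroxyl group made up of O7 and the former H3. The other is an alkene with C3 as its terminal methylene carbon, and C6 bears a methyl group and the para-nitrophenyl ring. C3-C6 rises to a double bond. Se5-O7 drops to a single bond. At the transition state, the atoms Se5, O7, H3, C3 and C6 form a ring of five atoms. Electronic energies in the gas phase are used throughout; one set of geometries, optimised at B3LYP-D3(BJ)/def2-SVP, serves both levels; by reaction energy is meant the difference between the separate, relaxed molecules of the two sides. From B3LYP/def2-SVP to B3LYP-D3(BJ)/def2-SVP this step's reaction energy goes from -7.8 kcal/mol to 2.4 kcal/mol; that is a shift of +10.2 kcal/mol; the reaction energy's sign turns between the two levels. Among the 99 steps counted for this class, the shift has its median at +8.2 kcal/mol; +6.4 kcal/mol to +11.7 kcal/mol holds eight of ten; among those counted, this step lies inside that span. For a further step of this class, the reaction energy at B3LYP-D3(BJ)/def2-SVP is estimated as the one at B3LYP/def2-SVP plus 8.2 kcal/mol, give or take 3.5 kcal/mol (how far the span above reaches from its median); what the margin covers is the shift's spread among the counted steps, not the error of either level. Worked on this step, -7.8 kcal/mol plus 8.2 kcal/mol makes 0.4 kcal/mol, against 2.4 kcal/mol at B3LYP-D3(BJ)/def2-SVP; 2.0 kcal/mol apart, inside the margin.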